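`O=[S@:8](c1ccc(Cl)cc1)[O:7][CH2:3][CH:1]=[CH2:2]>>O=[S:8](c1ccc(Cl)cc1)([CH2:2][CH:1]=[CH2:3])=[O:7]`

`COc1cccc([S@@:8](=O)[O:7][CH2:3][CH:1]=[CH2:2])c1>>COc1cccc([S:8](=O)([CH2:2][CH:1]=[CH2:3])=[O:7])c1`

Read from left to right, both reactions drawn here are of one class: each is a [2,3] rearrangement of an allyl sulfinate to an allyl sulfone.

One swap separates the two: the aryl group on S8 is 4-chlorophenyl in the 4-chlorophenyl member and 3-methoxyphenyl in the 3-methoxyphenyl member, and the rest of the drawings is identical. Each reactant is an aryl sulfinate: S8 carries the aryl ring, a terminal oxygen double-bonded to it, and O7, which links it to the allyl chain through C3. That chain runs C3, then C1, then C2, with its double bond between C1 and C2. The bond changes are the same in both members. C2-S8 forms and C3-O7 breaks. C1-C3 rises to a double bond, C2-C1 drops to a single bond, and O7-S8 rises to a double bond. The aryl group stands directly on S8, an atom that gains a bond. The chlorine sits on the ring carbon opposite the one bonded to S8; the methoxy group has one ring carbon between it and that carbon. Each product is an allyl aryl sulfone: S8 holds the aryl ring, two double-bonded oxygens, one of them O7, and C2 of the allyl chain, whose double bond now lies between C1 and C3.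

Two barriers that lie 1.0 kcal/mol or less apart count as too close to call; the numbers compared are barriers at B3LYP-D3(BJ)/def2-SVP in the gas phase; the zero of both barriers is the reactant at its lowest located minimum; both kinds of energy rest on the geometries computed at B3LYP-D3(BJ)/def2-SVP, and the harmonic frequencies are computed there too; a zero-point-corrected energy holds the electronic energy and the zero-point energy of the harmonic vibrations.

The 4-chlorophenyl member's barrier stands at 35.3 kcal/mol and the 3-methoxyphenyl member's at 33.6 kcal/mol in electronic energy; between the two lies a gap of 1.7 kcal/mol, the 3-methoxyphenyl member being the lower.

The barriers in the zero-point-corrected energy are 34.3 kcal/mol for the 4-chlorophenyl member and 32.8 kcal/mol for the 3-methoxyphenyl member: the 3-methoxyphenyl member has the lower barrier, by 1.5 kcal/mol.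

The 4-chlorophenyl member's barrier moves by -1.0 kcal/mol from electronic energy to the zero-point-corrected energy, the 3-methoxyphenyl member's by -0.8 kcal/mol; the gap between the two, counted as the 3-methoxyphenyl member's barrier less the 4-chlorophenyl member's, changes from -1.7 kcal/mol to -1.5 kcal/mol, by 0.2 kcal/mol.

Taking the counted pairs of the class together, 69 pairs of 54 reactions, by size, the median move is 1.1 kcal/mol for a barrier and 0.2 kcal/mol for a gap, and eight gaps of ten move by 0.3 kcal/mol or less; the order that is called in electronic energy, in 43 pairs, stands in the zero-point-corrected energy in 41, is turned round in none and is too close to call in 2; this pair is one of those counted.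

When a further pair of the class is taken up, the estimate of the gap in the zero-point-corrected energy is the gap in electronic energy, to within 0.3 kcal/mol in eight cases of ten; a barrier by itself moves by 1.1 kcal/mol in the median, at least twice as far as a gap (0.2 kcal/mol); these numbers are on the change of the kind of energy alone, not on how true the harmonic treatment is.

With 0.2 kcal/mol, the move of this pair's gap lies within the allowance of 0.3 kcal/mol; and the order stands: the lower barrier is the 3-methoxyphenyl member's in electronic energy and in the zero-point-corrected energy.

How often such an estimate holds was counted on some computed cases of the class; for further cases it may hold less often.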